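Which bonds have to be made, and which drop to single bonds, in `COC(=O)[C:4](C)=[N+:2]=[N-:1].C[C:8](C)=[S:6]>>COC(=O)[C@@:4]1(C)[N:2]=[N:1][C:8](C)(C)[S:6]1`?

As drawn, from left to right, this step is a 1,3-dipolar cycloaddition of a diazo compound to a thiocarbonyl group.

Two new bonds close the ring: C4-S6 forms between the diazo carbon and the sulfur, and N1-C8 forms between the terminal nitrogen and the thiocarbonyl carbon. C4-N2 drops to a single bond, and S6-C8 drops to a single bond. The first reactant, `COC(=O)[C:4](C)=[N+:2]=[N-:1]`, is a diazo ester: C4 carries a methyl group and a methyl ester group, and from it the chain runs on to N2, which bears the formal positive charge, and then to N1, which bears the formal negative charge. The second reactant, `C[C:8](C)=[S:6]`, is a thioketone: C8 carries two methyl groups and a double bond to S6. The product, `COC(=O)[C@@:4]1(C)[N:2]=[N:1][C:8](C)(C)[S:6]1`, is a ring of five atoms, in the order C4, N2, N1, C8, S6, with a double bond between N2 and N1 and no formal charge on either nitrogen. In this ring C4 has four different neighbours, namely the methyl group, the ester group, N2 and S6, and it is drawn with one configuration.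

One set of geometries, optimised at B3LYP-D3(BJ)/def2-SVP, serves both levels; all energies are electronic energies in the gas phase; a reaction energy is the difference between the separate, relaxed molecules of the two sides.

The reaction energy of this step is -24.6 kcal/mol at B3LYP-D3(BJ)/def2-SVP, -30.3 kcal/mol at ωB97M-V/def2-TZVP; that is a shift of -5.7 kcal/mol.

Within the class, over 71 counted steps, the shift has its median at -5.2 kcal/mol; -6.2 kcal/mol to -4.2 kcal/mol holds eight of ten; this step is among those counted and lies inside that span.

For a further step in this class, the estimate of the reaction energy at ωB97M-V/def2-TZVP is the value at B3LYP-D3(BJ)/def2-SVP less 5.2 kcal/mol, usually to within 1.0 kcal/mol (how far that span reaches from its median); it is the shift's spread that the margin measures: how near either level comes to the true value is another matter.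

On this step: -24.6 kcal/mol less 5.2 kcal/mol gives -29.8 kcal/mol; at ωB97M-V/def2-TZVP the calculation gives -30.3 kcal/mol, 0.5 kcal/mol away, inside the margin.

How often such an estimate holds was counted on some computed cases of the class; for further cases it may hold less often.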